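Student: When somebody quotes a barrier for nitrogen leaving this diazoketone, how much does the number depend on the level behind it?

Tutor: Start with the molecule as drawn, `C[CH2:6][C:2](=O)[CH:5]=[N+:3]=[N-:8]`. The carbonyl carbon C2 carries three neighbours: its oxygen, the methylene C6 of an ethyl group, and the carbon C5. C5 bears one hydrogen and the diazo group, with N3 bonded to it and N8 at the end; N3 is drawn with a positive formal charge and N8 with a negative one.

Now look at the products, `C[CH2:6][CH:5]=[C:2]=O` and `[N:3]#[N:8]`. The nitrogen pair has gone, so C5-N3 breaks, and N3-N8 rises to a triple bond. The ethyl group is no longer on the carbonyl carbon: C6-C2 breaks and C6-C5 forms. C2-C5 rises to a double bond, and C2 keeps its oxygen, which gives two double bonds meeting at C2. Written as a whole, the step is `C[CH2:6][C:2](=O)[CH:5]=[N+:3]=[N-:8]>>C[CH2:6][CH:5]=[C:2]=O.[N:3]#[N:8]`.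

The drawing leaves things open. How high is the saddle point of this step? How far apart do the levels place it? To speak of energies we need a convention: energies are given in electronic energy at B3LYP-D3(BJ)/def2-SVP in the gas phase, unless something else is named, and a barrier is counted from the reactant at its lowest located minimum. The saddle point and the minima on both sides were optimised at that level, and every other level is a single point on those geometries.

At the geometry's own level, the search for the saddle point yields a 44.5 kcal/mol barrier in electronic energy above the reactant at its lowest located minimum at B3LYP-D3(BJ)/def2-SVP in the gas phase. The products then lie at a -21.1 kcal/mol reaction energy in electronic energy between the separate, relaxed molecules of the two sides at B3LYP-D3(BJ)/def2-SVP in the gas phase.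

Go through the other levels by name, beginning with the one that leaves off the dispersion term. It gives a 44.4 kcal/mol barrier in electronic energy above the reactant at its lowest located minimum at B3LYP/def2-SVP//B3LYP-D3(BJ)/def2-SVP in the gas phase. As a shift, set against B3LYP-D3(BJ)/def2-SVP, B3LYP/def2-SVP//B3LYP-D3(BJ)/def2-SVP moves the barrier, counted from the reactant at its lowest located minimum, by 0.1 kcal/mol, which counts as about the same, both in electronic energy in the gas phase.

Next comes a level with a new name, and with it a 41.1 kcal/mol barrier in electronic energy above the reactant at its lowest located minimum at M06-2X/6-31G(d)//B3LYP-D3(BJ)/def2-SVP in the gas phase. Here set against B3LYP-D3(BJ)/def2-SVP, M06-2X/6-31G(d)//B3LYP-D3(BJ)/def2-SVP lowers the barrier, counted from the reactant at its lowest located minimum, by 3.3 kcal/mol, both in electronic energy in the gas phase.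

Then two levels that share their first name and differ in basis set. For one of them, set against B3LYP-D3(BJ)/def2-SVP, ωB97X-D/def2-SVP//B3LYP-D3(BJ)/def2-SVP moves the barrier, counted from the reactant at its lowest located minimum, by 0.9 kcal/mol, which counts as about the same, both in electronic energy in the gas phase. For the other, set against B3LYP-D3(BJ)/def2-SVP, ωB97X-D/def2-TZVP//B3LYP-D3(BJ)/def2-SVP lowers the barrier, counted from the reactant at its lowest located minimum, by 5.3 kcal/mol, both in electronic energy in the gas phase.

One level remains, and its single points return a 34.1 kcal/mol barrier in electronic energy above the reactant at its lowest located minimum at ωB97M-V/def2-TZVP//B3LYP-D3(BJ)/def2-SVP in the gas phase. Its value for the step as a whole is a -32.2 kcal/mol reaction energy in electronic energy between the separate, relaxed molecules of the two sides at ωB97M-V/def2-TZVP//B3LYP-D3(BJ)/def2-SVP in the gas phase. For the barrier, set against B3LYP-D3(BJ)/def2-SVP, ωB97M-V/def2-TZVP//B3LYP-D3(BJ)/def2-SVP lowers the barrier, counted from the reactant at its lowest located minimum, by 10.4 kcal/mol, both in electronic energy in the gas phase.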